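The bonds to be broken in `COC(=O)O[C@@H]1C[C@@:5]2(C)[N:9]=[CH:8][C@@H:6]1[N:2]=[N:7]2>>COC(=O)O[C@@H]1C[C:5](C)=[N:9][CH:8]=[CH:6]1.[N:2]#[N:7]` are C5-N7 and N2-C6, and no bond forms between atoms that are unbonded in the reactant. The remaining changes are changes of order among atoms that stay joined. C5-N9 rises to a double bond. C6-C8 rises to a double bond. C8-N9 drops to a single bond. N7-N2 rises to a triple bond, and that pair of nitrogens departs as dinitrogen.

The reactant is a bridged bicycle with C5 and C6 as bridgeheads. Three bridges of two atoms each connect them: N7 and N2, doubly bonded to each other; N9 and C8, likewise doubly bonded; and a saturated bridge made of a methylene group and a carbon bearing the methyl carbonate through oxygen. The methylene group is attached to C5, and the carbonate-bearing carbon to C6. C5 also carries a methyl group, and C6 and C8 each carry one hydrogen. Each of the three rings of the bicycle has six atoms.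

Counting electron pairs gives the bookkeeping of the step. Three pairs are in play in the reactant: the two sigma pairs of the bonds that break and the pi pair between C8 and N9. Three pi pairs stand in their place in the products: one between C5 and N9, one between C6 and C8, and one added between N7 and N2. What remains of the bicycle is one ring of six atoms: C5, N9, C8, C6, the carbonate-bearing carbon and the methylene group. The carbonate group is a bystander, and none of its bonds changes. C5 goes from four neighbours to three, and C6 does likewise. One molecule gives two, and the question is how high the saddle point lies between the bicycle and these two fragments.

No structure was relaxed in a solvent: each number there rests on single points at the gas-phase geometries and is set against the gas phase; energies are electronic, at B3LYP-D3(BJ)/def2-SVP, the barrier counted from the minimum at the reactant end of the path; 0.5 kcal/mol or less counts as about the same. The calculation finds a barrier of 6.2 kcal/mol in the gas phase. In the conductor-like model acetonitrile raises the barrier by 1.5 kcal/mol and toluene raises it by 0.9 kcal/mol. In SMD acetonitrile raises the barrier by 1.9 kcal/mol and toluene raises it by 0.9 kcal/mol. The conductor-like model and SMD lie within 0.5 kcal/mol of each other in the barrier, for each solvent. The charges are IAO charges. The labelled atoms are, as drawn, the methyl-bearing bridgehead C5, the other bridgehead C6, the doubly bonded nitrogens N2 and N7, and the doubly bonded pair N9 and C8; at them C5-N7 and N2-C6 break, C5-N9 and C6-C8 rise to double bonds, N7-N2 rises to a triple bond and C8-N9 drops to a single bond. The labelled atoms bear about as much charge, whatever its sign, at the transition state as at the reactant end of the path: within 0.10 e. In every 100 of the 8,461 steps computed alike whose labelled atoms bear about as much charge, signs aside, at the transition state, within 0.10 e, acetonitrile in the conductor-like model lowers the barrier in 54, raises it in 13 and leaves it about the same in 33: this step belongs to the 13 with the higher barrier; in SMD acetonitrile raises this step's barrier.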